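The step as drawn is `C/[N:2]=[C:6](\C)[O:1][c:3]1ccccc1Cl>>C[N:2]([C:6](C)=[O:1])[c:3]1ccccc1Cl`. As drawn, from left to right, this step is a Chapman rearrangement. On the left stands an aryl imidate. Its carbon C6 carries a methyl group and two other atoms: N2, joined to it by a double bond, and O1, joined to it by a single bond. N2 bears a methyl group as its other substituent. O1 links C6 to C3, a carbon of a benzene ring, and the ring carbon next to C3 carries a chlorine atom. On the right stands an amide. There N2 carries three carbon substituents, its methyl group, C6 and C3, and C6 is the carbonyl carbon of an acetyl group with O1 as its oxygen. On this side the chlorine-bearing carbon stands next to the ring carbon bonded to N2. C3 passes from O1 to N2: C3-O1 is gone on the product side, and C3-N2 is the new bond. In the drawing, O1-C6 rises to a double bond and C6-N2 drops to a single bond. The energies are electronic, in the gas phase; by reaction energy is meant the difference between the reactant and the product, each at its lowest located minimum; the two levels differ in how the energy is computed, not in the structures: the geometries are those of B3LYP-D3(BJ)/def2-SVP. This step's reaction energy reads -18.9 kcal/mol at M06-2X/def2-TZVP and -19.9 kcal/mol at ωB97M-V/def2-TZVP: the reaction energy shifts by -1.0 kcal/mol. Among the 151 steps counted for this class, the shift has its median at -1.2 kcal/mol; -1.7 kcal/mol to -0.7 kcal/mol holds eight of ten; this step is among those counted and lies inside that span. As to a further step of the class, the estimate of the reaction energy at ωB97M-V/def2-TZVP is the value at M06-2X/def2-TZVP less 1.2 kcal/mol, with a margin of 0.5 kcal/mol (how far that span reaches from its median); that margin is on the change of level alone. On this step: -18.9 kcal/mol less 1.2 kcal/mol gives -20.1 kcal/mol, against -19.9 kcal/mol at ωB97M-V/def2-TZVP, a gap of 0.2 kcal/mol, inside the margin.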